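Groups at the reacting atoms, straight off the drawing: `O=[C:8]1[CH2:4][C@@H:5](c2ccccc2F)[O:3]1>>O=[C:8]=[O:3].Fc1ccccc1[CH:5]=[CH2:4]`. As drawn, from left to right, this step is a loss of carbon dioxide from a beta-lactone ([2+2] cycloreversion to an alkene). The left side is one molecule, a four-membered ring of three carbons and one oxygen. C8 is the carbonyl carbon: it has a double bond to its exocyclic oxygen and single bonds to the ring oxygen O3 and to C4. C4 is a methylene carbon with two hydrogens, and its other ring neighbour is C5. C5 is also bonded to O3, and it carries one hydrogen and an aryl group, a phenyl ring with fluorine on the carbon ortho to the point of attachment. C5 is the one stereocentre as drawn. The right side has two separate molecules. One is carbon dioxide, made of C8, O3 and the old exocyclic oxygen. The other is a styrene with that ortho fluorine, its vinyl group made of C5 and C4: C5 has its hydrogen and the aryl group, C4 its two hydrogens. C4-C8 breaks. C5-O3 breaks. O3-C8 rises to a double bond. C4-C5 rises to a double bond. As an alkene carbon, C5 is no stereocentre on the product side. A reaction energy is the difference between the separate, relaxed molecules of the two sides; both levels are run on one set of geometries, from B3LYP-D3(BJ)/def2-SVP; the energies are electronic, in the gas phase. This step's reaction energy is -10.7 kcal/mol at M06-2X/def2-TZVP and -8.9 kcal/mol at ωB97M-V/def2-TZVP; the shift is +1.8 kcal/mol. In this class, with 172 steps counted, the shift has a median of +1.9 kcal/mol, eight of ten from +1.2 kcal/mol to +2.3 kcal/mol; this step, one of those counted, lies inside that span. For a further step in this class, the estimate of the reaction energy at ωB97M-V/def2-TZVP is the value at M06-2X/def2-TZVP plus 1.9 kcal/mol, with a margin of 0.7 kcal/mol (how far the span above reaches from its median); such a margin covers the move from one level to the other and says nothing of the error left at the second. This step by the rule: -10.7 kcal/mol plus 1.9 kcal/mol comes to -8.8 kcal/mol, against -8.9 kcal/mol at ωB97M-V/def2-TZVP; the difference, 0.1 kcal/mol, is inside the margin.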